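`CC[C:2](=[O:6])/[CH:4]=[C:8](/C)[O:9][C:3](=O)c1ccoc1`

O6-C3 has to form and O9-C3 has to break: C3, with its furan ring and its own carbonyl oxygen, leaves O9 and moves over to O6. The reactant is `CC[C:2](=[O:6])/[CH:4]=[C:8](/C)[O:9][C:3](=O)c1ccoc1`. Read it from the ethyl end. The ethyl group sits on C2, a ketone carbon whose carbonyl oxygen is O6. C2 is joined to C4, a vinyl carbon with one hydrogen on it, and C4 is double-bonded to C8. C8 carries a methyl group and O9. O9 is an ester oxygen, and the acyl carbon on it is C3. Beyond C3 lies the furan, a five-membered ring with one oxygen, attached through a ring carbon that has no bond to the ring oxygen.

The chain between the two oxygens has to rewrite its bonds as well. C2-C4 rises to a double bond, and C4-C8 drops to a single bond. C8-O9 rises to a double bond, and O6-C2 drops to a single bond.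

The product is `CC/[C:2]([O:6][C:3](=O)c1ccoc1)=[CH:4]/[C:8](C)=[O:9]`. It is again an ester and a ketone, with the two ends of the chain trading jobs. O6 is now the ester oxygen, and C2, still carrying the ethyl group, is the vinyl carbon that bears it. C4 still has its one hydrogen and now has C2 as its double-bond partner. C8 keeps its methyl group and is now a ketone carbon, with O9 as its carbonyl oxygen. So the ethyl end, a ketone in the reactant, has become the ester end, and the methyl end has gone the other way. The furan ring stays on C3, and the ring itself is the same in both structures.

As drawn, this reaction is a 1,5-shift of an acyl group between the two oxygens of an enol ester of a 1,3-dicarbonyl compound; a card of that class is counted over 35 such reactions that we have computed ourselves, each with a path that joins its two ends; all of them start from an enol formate, acetate or other ester formed at the acetyl group of a 1,3-diketone, or an enol acetate formed at the formyl group of a 3-oxoaldehyde, and have 14 to 23 non-hydrogen atoms in all; the same holds of this reaction, which is not one of them. The level is ωB97M-V/def2-TZVP//B3LYP-D3(BJ)/def2-SVP in the gas phase, the energies are electronic, and a barrier counts from the minimum at the reactant end of the path. Eight of ten barriers of the card lie between 12.4 kcal/mol and 16.6 kcal/mol; the median, 14.5 kcal/mol, is the estimate for this reaction. How far such an estimate carries, the members show: left out in turn and given the median of the others, they are missed by 1.1 kcal/mol on the mean; for 77% of them the estimate lies within two kcal/mol. Calculated, this reaction's barrier is 17.9 kcal/mol. This barrier lies over the upper end of the span in which eight of ten of the card's barriers lie. The estimate came out 3.4 kcal/mol too low, a miss larger than the card's mean error of 1.1 kcal/mol. At the saddle point, for O6-C3 the card's middle eight tenths run from 1.67 Å to 1.78 Å; the median of all, 1.75 Å, is the estimate; the calculated length, 1.74 Å, lies 0.01 Å from it; for O9-C3 the card's middle eight tenths run from 1.68 Å to 1.80 Å; the median of all, 1.76 Å, is the estimate; the calculated length, 1.73 Å, lies 0.03 Å from it. By how far its bonds have changed, this is a central transition state.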